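A: The bond to make in `C[N+:1]([CH-:9][C:6](F)=[CH2:7])=[CH2:5]>>C[N:1]1[CH:9]=[C:6](F)[CH2:7][CH2:5]1` is C5-C7, and the drawing breaks none.

B: Then the rest of the change lies in bonds that stay. Take me through them atom by atom.

A: On the left, N1 carries the positive charge, the methyl group and a double bond to C5. C9 carries the negative charge and is bonded to N1 and C6. C6 bears the fluorine and a double bond to C7.

B: Now the right side.

A: N1-C5 drops to a single bond, C6-C7 drops to a single bond, and C9-C6 rises to a double bond. N1 keeps its methyl group and C6 keeps its fluorine, and both formal charges are gone.

B: Count the ring for me.

A: The product holds a five-membered ring. Its atoms run N1, C9, C6, C7, C5 and back to N1.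

B: The five atoms C5, N1, C9, C6 and C7 form an open chain in the reactant, with C5 and C7 as its two methylene ends.

A: As drawn, from left to right, this step is a 1,5-electrocyclisation of a C-vinyl azomethine ylide.

B: Give me the terms of the calculation, then look at C5-C7 along the path.

A: Unless something else is named, an energy here is an electronic energy at B3LYP-D3(BJ)/def2-SVP in the gas phase, and a barrier is counted from the minimum at the reactant end of the path. Bond orders are Wiberg bond orders in the IAO basis and charges are IAO charges.

B: Where do C5 and C7 stand near the start of the stretch of the path?

A: 2% into the stretch of the path in which the bonds change, the electronic energy at B3LYP-D3(BJ)/def2-SVP in the gas phase stands at 7.2 kcal/mol above the minimum at the reactant end of the path; C5-C7 is 2.80 Å long (bond order 0.20).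

B: How high is the barrier?

A: In the calculation the climb comes out as a 12.8 kcal/mol barrier in electronic energy above the minimum at the reactant end of the path at B3LYP-D3(BJ)/def2-SVP in the gas phase. Beside it stands an 11.9 kcal/mol barrier in electronic energy above the minimum at the reactant end of the path at ωB97M-V/def2-TZVP//B3LYP-D3(BJ)/def2-SVP in the gas phase. The path runs in one stage.

B: Where does the transition state lie?

A: The transition state lies at 36% of the stretch of the path in which the bonds change.

B: How far has the bond change come there?

A: Judged by how far the bond change has come at the transition state, 34% (under 40% early, over 60% late), the transition state is early; the per cent of the stretch says where it lies on the way, which is another measure.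

B: And what are the length and bond order of C5-C7 at that point?

A: 36% into the stretch of the path in which the bonds change, the electronic energy at B3LYP-D3(BJ)/def2-SVP in the gas phase stands at 12.8 kcal/mol above the minimum at the reactant end of the path; C5-C7 is 2.42 Å long (bond order 0.44). At 36% of that stretch the path is not yet at its end: the energy there lies 44.7 kcal/mol above the minimum at the product end of the path. The calculation gives a reaction energy in electronic energy between the minima at the two ends of the path at B3LYP-D3(BJ)/def2-SVP in the gas phase that comes to -31.9 kcal/mol.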